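The reacting atoms of this case can be placed from the drawings alone. In `O=c1o[c:7](-c2ccccc2)[cH:8][cH:2][cH:9]1`, C7 carries the phenyl group and is bonded to the ring oxygen, while C9 stands next to the carbonyl carbon of the lactone. In `CS[C:5]#[CH:4]`, C5 carries the methylthio group and C4 carries a hydrogen. The two molecules combine as `O=c1o[c:7](-c2ccccc2)[cH:8][cH:2][cH:9]1.CS[C:5]#[CH:4]>>CS[C:5]1=[CH:4][C@H:9]2C(=O)O[C@:7]1(c1ccccc1)[CH:8]=[CH:2]2`. As drawn, from left to right, this step is a Diels-Alder reaction of a 2-pyrone with an alkyne.

The drawn change is simple to state. Two bonds form, C9-C4 and C7-C5. In the product, C2-C8 rises to a double bond, C9-C2 drops to a single bond, C8-C7 drops to a single bond, and C4-C5 drops from a triple to a double bond. The ring oxygen and the carbonyl carbon remain as a bridge between C7 and C9.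

From these structures alone, what height of barrier and what energy of reaction might one anticipate? The forecaster reasoned that the pyrone would be a sluggish diene because its ring would have to surrender its delocalisation. It reasoned that the alkyne would be a mediocre partner, and that the sulfur donor would help only moderately. For the overall energy, the forecaster reasoned that two sigma bonds replacing two pi bonds would be strongly favourable. It expected the lost pyrone delocalisation, the burden of the bicyclic bridge and the lost conjugation of the phenyl group to offset much of that gain.

Energies now enter, and one convention covers them: barriers are counted from the separated molecules; unless something else is named they are given in electronic energy, in the gas phase, at ωB97M-V/def2-TZVP//B3LYP-D3(BJ)/def2-SVP. For the saddle point, the calculation arrives at a barrier of 20.6 kcal/mol in electronic energy above the separated molecules at ωB97M-V/def2-TZVP//B3LYP-D3(BJ)/def2-SVP in the gas phase. The blind forecast of 28.0 kcal/mol for the barrier in electronic energy above the separated molecules at ωB97M-V/def2-TZVP//B3LYP-D3(BJ)/def2-SVP in the gas phase lies 7.4 kcal/mol over the calculated value.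

With the geometries fixed, the next question is how far this number depends on the level used for the energy. With the saddle point and the minima on both sides kept as optimised at B3LYP-D3(BJ)/def2-SVP, the barrier in electronic energy above the separated molecules in the gas phase comes to 15.8 kcal/mol at B3LYP-D3(BJ)/def2-SVP, 18.7 kcal/mol at M06-2X/6-31G(d), 13.2 kcal/mol at PBE0-D3(BJ)/def2-SVP, 22.5 kcal/mol at ωB97X-D/6-311+G(d,p) and 20.6 kcal/mol at ωB97M-V/def2-TZVP. Each shift below is taken against the level of the geometry itself. For the first comparison, set against B3LYP-D3(BJ)/def2-SVP, M06-2X/6-31G(d)//B3LYP-D3(BJ)/def2-SVP raises the barrier, counted from the separated molecules, by 2.9 kcal/mol, both in electronic energy in the gas phase. Next, set against B3LYP-D3(BJ)/def2-SVP, PBE0-D3(BJ)/def2-SVP//B3LYP-D3(BJ)/def2-SVP lowers the barrier, counted from the separated molecules, by 2.7 kcal/mol, both in electronic energy in the gas phase. Finally, set against B3LYP-D3(BJ)/def2-SVP, ωB97X-D/6-311+G(d,p)//B3LYP-D3(BJ)/def2-SVP raises the barrier, counted from the separated molecules, by 6.7 kcal/mol, both in electronic energy in the gas phase.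

The step leads on to the bridged product. The path ends with a -30.6 kcal/mol reaction energy in electronic energy between the minima at the two ends of the path at ωB97M-V/def2-TZVP//B3LYP-D3(BJ)/def2-SVP in the gas phase. The geometry's own level shows a -25.3 kcal/mol reaction energy in electronic energy between the minima at the two ends of the path at B3LYP-D3(BJ)/def2-SVP in the gas phase. The free molecules show a -38.1 kcal/mol reaction energy in electronic energy between the separate, relaxed molecules of the two sides at ωB97M-V/def2-TZVP//B3LYP-D3(BJ)/def2-SVP in the gas phase. The blind forecast of -21.0 kcal/mol for the reaction energy in electronic energy between the separate, relaxed molecules of the two sides at ωB97M-V/def2-TZVP//B3LYP-D3(BJ)/def2-SVP in the gas phase lies 17.1 kcal/mol over the calculated value.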